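Begin with the atoms that react, as drawn: `CCOC(=O)C[S:4]C.C[CH2:2][Br:6]>>CCOC(=O)C[S@+:4](C)[CH2:2]C.[Br-:6]`. On the left, S4 carries a methyl group and a methylene group, and that methylene leads straight to the ester group. What sits on C2? A methyl group, two hydrogens and Br6. On the right, S4 carries three carbon groups and a formal positive charge, and Br6 stands alone as a bromide with a negative charge. So S4-C2 forms and C2-Br6 breaks.

The step drawn here, read from left to right, is a bimolecular alkylation of a sulfide by an alkyl halide to a sulfonium salt.

Now for the questions of today. How high is the climb to the saddle point? When somebody tells you "the barrier", which number have you been given? And where does the step end?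

You need a convention before any energy. Energies are given in electronic energy at ωB97M-V/def2-TZVP//B3LYP-D3(BJ)/ma-def2-SVP (with p functions on hydrogen) in a conductor-like polarizable continuum model of acetonitrile, unless something else is named, and a barrier is counted from the separated molecules; the geometries were optimised in that medium too.

Start with the plainest kind: the calculation finds a barrier of 20.3 kcal/mol in electronic energy above the separated molecules at ωB97M-V/def2-TZVP//B3LYP-D3(BJ)/ma-def2-SVP (with p functions on hydrogen) in a conductor-like polarizable continuum model of acetonitrile. Now add the zero-point energy. What do you get? You get a barrier of 20.4 kcal/mol in electronic energy with zero-point energy above the separated molecules at ωB97M-V/def2-TZVP//B3LYP-D3(BJ)/ma-def2-SVP (with p functions on hydrogen) in a conductor-like polarizable continuum model of acetonitrile. Going from electronic energy to electronic energy with zero-point energy at B3LYP-D3(BJ)/ma-def2-SVP (with p functions on hydrogen) in a conductor-like polarizable continuum model of acetonitrile moves the barrier, counted from the separated molecules, by 0.1 kcal/mol, which counts as about the same.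

Enthalpy is the next kind on our way. The enthalpy of activation is the difference in enthalpy between the saddle point and the separated molecules, the heat taken up in reaching the saddle point at constant pressure. For this step you have a barrier of 20.8 kcal/mol in enthalpy above the separated molecules at ωB97M-V/def2-TZVP//B3LYP-D3(BJ)/ma-def2-SVP (with p functions on hydrogen) in a conductor-like polarizable continuum model of acetonitrile. Going from electronic energy to enthalpy at B3LYP-D3(BJ)/ma-def2-SVP (with p functions on hydrogen) in a conductor-like polarizable continuum model of acetonitrile moves the barrier, counted from the separated molecules, by 0.5 kcal/mol, which counts as about the same.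

What about free energy? Take the harmonic treatment of the vibrations to begin with. The step now shows a barrier of 30.4 kcal/mol in free energy (harmonic, 1 atm) above the separated molecules at ωB97M-V/def2-TZVP//B3LYP-D3(BJ)/ma-def2-SVP (with p functions on hydrogen) in a conductor-like polarizable continuum model of acetonitrile. Going from electronic energy to free energy (harmonic, 1 atm) at B3LYP-D3(BJ)/ma-def2-SVP (with p functions on hydrogen) in a conductor-like polarizable continuum model of acetonitrile raises the barrier, counted from the separated molecules, by 10.1 kcal/mol.

Next, swap the harmonic treatment of the low modes for the one after Grimme. That swap gives a barrier of 32.3 kcal/mol in free energy (low modes after Grimme, 1 atm) above the separated molecules at ωB97M-V/def2-TZVP//B3LYP-D3(BJ)/ma-def2-SVP (with p functions on hydrogen) in a conductor-like polarizable continuum model of acetonitrile. Going from electronic energy to free energy (low modes after Grimme, 1 atm) at B3LYP-D3(BJ)/ma-def2-SVP (with p functions on hydrogen) in a conductor-like polarizable continuum model of acetonitrile raises the barrier, counted from the separated molecules, by 12.0 kcal/mol.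

The standard state comes last on our list. Change it and return to the harmonic treatment, and you find a barrier of 28.5 kcal/mol in free energy (harmonic, 1 M) above the separated molecules at ωB97M-V/def2-TZVP//B3LYP-D3(BJ)/ma-def2-SVP (with p functions on hydrogen) in a conductor-like polarizable continuum model of acetonitrile. Go back to the low modes after Grimme, and you find a barrier of 30.4 kcal/mol in free energy (low modes after Grimme, 1 M) above the separated molecules at ωB97M-V/def2-TZVP//B3LYP-D3(BJ)/ma-def2-SVP (with p functions on hydrogen) in a conductor-like polarizable continuum model of acetonitrile.

That leaves the third question: where does the step lead?

The step has a reaction energy of -7.4 kcal/mol in electronic energy between the minima at the two ends of the path at ωB97M-V/def2-TZVP//B3LYP-D3(BJ)/ma-def2-SVP (with p functions on hydrogen) in a conductor-like polarizable continuum model of acetonitrile.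

The same path shows a reaction energy of -8.1 kcal/mol in electronic energy between the minima at the two ends of the path at B3LYP-D3(BJ)/ma-def2-SVP (with p functions on hydrogen) in a conductor-like polarizable continuum model of acetonitrile.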